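The forecaster thought first of how the partners of this reaction would lie in the gas phase. The drawn reaction is `C(/C)=C\C[C@@H](C[C@]1([C@H](c2c(O1)c(c[nH]c2=O)-c1ccc(O)cc1)[OH:2])C)C.CN(C)c1cc[n+:8](cc1)[C:7](C)=O.CC([O-:5])=O>>O1c2c([C@H]([O:2][C:7](=O)C)[C@@]1(C[C@@H](C)C/C=C/C)C)c([nH]cc2-c1ccc(O)cc1)=O.CC([OH:5])=O.N(C)(C)c1cc[n:8]cc1`. The drawing shows an acyl transfer from an acyl pyridinium ion to an alcohol, with a carboxylate taking the proton. The forecaster was given the structures, the bonds that change, the method and what was asked, and no number. The forecaster pictured a tight ion pair. It reasoned that the step would partly neutralise the charges.

How high should the barrier be? The forecaster argued that C7 of the acetyl dimethylaminopyridinium would be very electrophilic. It judged that the dimethylamino group would temper this only modestly. The hydroxyl should pay some cost on its secondary carbon beside the fused pyridone and a quaternary centre. The acetate would also have to give up its best electrostatic position. The acetyl group should bend out of conjugation with the ring, and that bend should add to the cost. The forecaster inferred its barrier from these opposing pulls.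

What should the transition state look like at O2? The forecaster expected O2-C7 to be developed but long for addition to a strongly activated carbonyl. The forecaster reasoned that an alkoxide would be a stronger base than acetate. It argued that the proton should wait for substantial bonding between O2 and C7. The forecaster thought that an increasingly positive oxygen should push H2 toward acetate. The O2-H2 bond should be clearly stretched, with the proton in flight and slightly nearer O2.

How high is the barrier? A neural network potential named OrbMol v2 supplied both geometries and energies. The potential approximates ωB97M-V with def2-TZVPD. The electronic energies were corrected by a small network trained on related steps at the potential's target DFT level. The scale is gas-phase electronic energy, from the minimum at the start of the path; at the start of the path the molecules form one complex. The energy of the whole step comes to a -13.3 kcal/mol reaction energy between the minima at either end, where the products stay together as one complex. For the climb, the calculation arrives at a 9.7 kcal/mol barrier. The blind guess of 10.0 kcal/mol for the barrier came out 0.3 kcal/mol too high. The start is one located arrangement of the partners, in one conformer, which need not be the lowest.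

How far have the bonds changed at the saddle point? Wiberg bond orders were taken from GFN2-xTB. For C7-N8, the calculation finds a C7-N8 distance of 1.45 Å at the reactant end and a C7-N8 distance of 1.50 Å at the saddle point. That same picture carries C7-N8 with a bond order of 0.86.

What of the acetate oxygen O5? The saddle point shows H2-O5 measuring 1.07 Å in the transition state and H2-O5 with a bond order of 0.62. The product has H2-O5 at 0.98 Å at the end of the path.

Now the new bond at O2. The product has O2-C7 measuring 1.36 Å at the product end. The optimised transition state has O2-C7 with a bond order of 0.29 in the transition structure and an O2-C7 distance of 2.04 Å in the transition structure. The forecast of 1.75 Å for O2-C7 ended up 0.29 Å too short.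

Where does H2 stand relative to O2? The reactants show O2-H2 of length 1.00 Å at the reactant end of the path. In the saddle point the computation finds O2-H2 with a bond order of 0.22 at the saddle and an O2-H2 distance of 1.42 Å at the transition state. The forecast of 1.20 Å for O2-H2 came out 0.22 Å too short. The guesses that the proton would wait for substantial O2-C7 bonding and lie nearer O2 did not hold, as at this saddle it has already moved mostly to O5. Electronic energies include no zero-point energy, while a hydrogen moves in this step. At the end of this path the pyridine has left the carbon; a shallow tetrahedral adduct on the way is not ruled out at the reference level.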